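In `[O-:8][N+:5]#[C:3]c1cccc(Cl)c1`, C3 carries a phenyl ring with chlorine in the meta position and is bonded to N5, which carries O8. In `[CH:1]#[C:9]C(C)=O`, C9 carries the acetyl group and C1 is the terminal alkyne carbon with its single hydrogen. The reaction as drawn is `Clc1cccc([C:3]#[N+:5][O-:8])c1.CC(=O)[C:9]#[CH:1]>>CC(=O)[c:9]1[o:8][n:5][c:3](-c2cccc(Cl)c2)[cH:1]1`. As drawn, from left to right, this step is a 1,3-dipolar cycloaddition of a nitrile oxide to an alkyne. Two bonds form, C3-C1 and O8-C9. The product carries one new ring of five atoms, which holds the acetyl group on C9 and the chlorinated phenyl ring on C3.

The forecaster reasoned that the acetyl group should lower the orbital energies of the alkyne. It reasoned, mistakenly, that C1 would then be the nucleophilic site toward an electrophilic C3; the acetyl group in fact makes C1 the electrophilic end of the alkyne. The aryl ring on C3 was thought to stabilise the reactant slightly and to add a little to the climb. On that mistaken view of C1, the forecaster judged this pairing electronically matched and expected a fairly facile step. For the overall change, the forecaster reasoned that two pi bonds would turn into two sigma bonds. It also expected the new ring to bring stabilisation of its own and the conjugation of the acetyl and aryl groups to remain, so the step should run strongly downhill.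

Unless the sentence names something else, read every energy as electronic energy at ωB97M-V/def2-TZVP on geometries from B3LYP-D3(BJ)/def2-SVP in the gas phase and every barrier as measured from the separated molecules. For the saddle point of this step the calculation gives a barrier of 11.9 kcal/mol in electronic energy above the separated molecules at ωB97M-V/def2-TZVP//B3LYP-D3(BJ)/def2-SVP in the gas phase. The complex of the two partners is a second starting point, and from it the same saddle point has a barrier of 19.0 kcal/mol in electronic energy above the complex of the two partners at ωB97M-V/def2-TZVP//B3LYP-D3(BJ)/def2-SVP in the gas phase. The blind forecast of 12.0 kcal/mol for the barrier in electronic energy above the separated molecules at ωB97M-V/def2-TZVP//B3LYP-D3(BJ)/def2-SVP in the gas phase proved 0.1 kcal/mol too high, which counts as a hit. Counted from the complex of the two partners the barrier in electronic energy at B3LYP-D3(BJ)/def2-SVP in the gas phase is 9.6 kcal/mol higher than counted from the separated molecules. One caution: in a basis of this size each partner borrows the other's basis functions once the two are close, which lowers the complex and the transition state by a few kcal/mol against the separated molecules (basis-set superposition).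

The level of theory is the next thing to vary. One set of structures, the saddle point and the minima on both sides as optimised at B3LYP-D3(BJ)/def2-SVP, gives a barrier in electronic energy above the separated molecules in the gas phase of 7.2 kcal/mol at B3LYP-D3(BJ)/def2-SVP, 11.4 kcal/mol at B3LYP/6-31G(d), 14.6 kcal/mol at M06-2X/def2-TZVP, 11.3 kcal/mol at ωB97X-D/def2-SVP and 11.9 kcal/mol at ωB97M-V/def2-TZVP. Each of the other levels can be set against the level of the geometries. In electronic energy in the gas phase, the change from B3LYP-D3(BJ)/def2-SVP to B3LYP/6-31G(d)//B3LYP-D3(BJ)/def2-SVP raises the barrier, counted from the separated molecules, by 4.2 kcal/mol. In electronic energy in the gas phase, the change from B3LYP-D3(BJ)/def2-SVP to ωB97X-D/def2-SVP//B3LYP-D3(BJ)/def2-SVP raises the barrier, counted from the separated molecules, by 4.1 kcal/mol. In electronic energy in the gas phase, the change from B3LYP-D3(BJ)/def2-SVP to M06-2X/def2-TZVP//B3LYP-D3(BJ)/def2-SVP raises the barrier, counted from the separated molecules, by 7.4 kcal/mol.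

The medium comes last. Going from the gas phase to a conductor-like polarizable continuum model of toluene at B3LYP-D3(BJ)/def2-SVP, in electronic energy, moves the barrier, counted from the separated molecules, by 0.8 kcal/mol: the two values count as about the same. Going from the gas phase to the SMD (solvation model based on density) continuum model of toluene at B3LYP-D3(BJ)/def2-SVP, in electronic energy, raises the barrier, counted from the separated molecules, by 1.3 kcal/mol. Going from the gas phase to a conductor-like polarizable continuum model of acetonitrile at B3LYP-D3(BJ)/def2-SVP, in electronic energy, raises the barrier, counted from the separated molecules, by 1.4 kcal/mol.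

There remains the question of where the step leads. The step has a reaction energy of -81.1 kcal/mol in electronic energy between the minima at the two ends of the path at ωB97M-V/def2-TZVP//B3LYP-D3(BJ)/def2-SVP in the gas phase. The path also has a reaction energy of -75.8 kcal/mol in electronic energy between the minima at the two ends of the path at B3LYP-D3(BJ)/def2-SVP in the gas phase. The two sides show a reaction energy of -88.2 kcal/mol in electronic energy between the separate, relaxed molecules of the two sides at ωB97M-V/def2-TZVP//B3LYP-D3(BJ)/def2-SVP in the gas phase. The blind forecast of -65.0 kcal/mol for the reaction energy in electronic energy between the separate, relaxed molecules of the two sides at ωB97M-V/def2-TZVP//B3LYP-D3(BJ)/def2-SVP in the gas phase proved 23.2 kcal/mol too high.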